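The forecaster thought of a hydrogen passing between two carbons as soon as it saw the two structures. I take the structures in hand myself. Partner A is `C=[CH:3][CH:8]=[O:5]`, which bears H3, C3, O5 and C8, and partner B is `N[NH2:2]`, which bears N2 and H2. In the product N2 stands on C3. H3 has moved from C3 to C8. H2 has moved from N2 to O5. So three bonds form: C8-H3, N2-C3 and O5-H2. Two bonds break: C3-H3 and N2-H2. C8-O5 drops to a single bond. The methylene end keeps its double bond. The reacting atoms form a ring of six atoms at the transition state. That much I can fix from the drawing.

Now I follow the forecaster. The forecaster judged a hydrogen bridged over a carbon-carbon bond to be a poor arrangement. It reasoned that nitrogen attack would help to push H3 off C3. It thought the proton going to O5 would help as well. The forecaster argued that doing all this in one cyclic array would still be very costly. It concluded that this step would cost far more than a simple addition to the carbonyl group. For the saddle point the forecaster pictured H3 roughly midway between the two carbons. It expected the breaking bond to C3 to be slightly the longer, since nitrogen attack should push H3 out. The forecaster reasoned that losing the carbonyl pi bond and a nitrogen-hydrogen bond would be balanced by gaining a carbon-nitrogen bond and an oxygen-hydrogen bond. It concluded that the transition state would be central.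

I turn to the calculation and to the cost. The level is ωB97M-V/def2-TZVP//B3LYP-D3(BJ)/def2-SVP in the gas phase and the energies are given in electronic energy, unless something else is named; a barrier is counted from the separated molecules. I split the cost by partner. The electronic distortion energy of partner B at B3LYP-D3(BJ)/def2-SVP in the gas phase, 1.9 kcal/mol, is smaller than that of partner A, 86.6 kcal/mol. Against that stands an electronic interaction energy of -18.6 kcal/mol between the two distorted partners at the transition state at B3LYP-D3(BJ)/def2-SVP in the gas phase. The 86.6 kcal/mol of electronic energy to distort partner A, the 1.9 kcal/mol of electronic energy to distort partner B and the electronic interaction energy of -18.6 kcal/mol between them add up to the barrier of 69.9 kcal/mol in electronic energy above the separated molecules at B3LYP-D3(BJ)/def2-SVP in the gas phase. The climb I carry forward is a barrier in electronic energy above the separated molecules at ωB97M-V/def2-TZVP//B3LYP-D3(BJ)/def2-SVP in the gas phase that comes to 74.4 kcal/mol. The blind forecast of 62.0 kcal/mol for the barrier in electronic energy above the separated molecules at ωB97M-V/def2-TZVP//B3LYP-D3(BJ)/def2-SVP in the gas phase came out 12.4 kcal/mol too low.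

Now the geometry, and I go to H3. H3 starts on C3, with C3-H3 measuring 1.10 Å at the reactant end of the path. The optimised saddle point has C3-H3 measuring 1.56 Å at the transition state. The forecast of 1.38 Å for C3-H3 came out 0.18 Å too short. Then the receiving carbon. H3 ends on C8, with C8-H3 measuring 1.10 Å at the product end of the path. The structure in between has C8-H3 measuring 1.29 Å at the transition state. The forecast of 1.35 Å for C8-H3 came out 0.06 Å too long, which counts as a hit.

Three bonds remain on my list. The optimised structure has N2-C3 measuring 2.21 Å and O5-H2 measuring 1.97 Å. The product end of the path has N2-C3 measuring 1.39 Å at the product end of the path and O5-H2 measuring 0.97 Å. N2 holds H2 with N2-H2 measuring 1.02 Å at the reactant end of the path, and the saddle point has N2-H2 measuring 1.03 Å at the transition state.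

Now charge and bond order. The bond orders are of Wiberg's kind, in the IAO basis and the charges are IAO charges, at B3LYP-D3(BJ)/def2-SVP. I ask which way charge runs between the partners. The gap from the HOMO of partner B to the LUMO of partner A at B3LYP-D3(BJ)/def2-SVP, 4.4 eV, is smaller than the gap from the HOMO of partner A to the LUMO of partner B at B3LYP-D3(BJ)/def2-SVP, 8.6 eV. Partner B has given up 0.18 e of charge at the transition state, and partner A has taken up 0.18 e of charge at the transition state. For O5 the pair is a charge of -0.40 e on O5 at the reactant end of the path and a charge of -0.61 e on O5 at the transition state. For N2 the pair is a charge of -0.47 e on N2 at the reactant end of the path and a charge of -0.37 e on N2 at the transition state.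

One question remains: how far has each bond come? The path has a single stage. C3-H3 has covered 68% of the way to its product bond order at the transition state, and C8-H3 has covered 54% of the way to its product bond order. N2-C3 has covered 22% of the way to its product bond order. O5-H2 has covered 5% of the way to its product bond order, and N2-H2 has covered 6% of the way to its product bond order. On average the several forming and breaking bonds stand at 31% of their change in bond order. On its place along the path, the blind forecast that the transition state would be central does not hold: the saddle point is early.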